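In `CCC(=O)C1(C)CC[C:3](=[O+:9][O-:6])CC1>>CCC(=O)C1(C)CC[C:3]2(CC1)[O:9][O:6]2`, the reacting carbon C3 carries two methylene groups of its ring and a double bond to O9, and O9 in turn carries the terminal O6. As drawn, from left to right, this step is a closure of a carbonyl oxide to a dioxirane. In the reactant, O9 bears a formal positive charge and O6 bears a formal negative charge. The reactant is built on a six-membered carbocycle. The ring carbon three bonds from C3 along either path bears a methyl group and a propanoyl group. The ketone carbonyl of that propanoyl group is bonded directly to the ring carbon, and its carbonyl carbon also carries an ethyl group. The product, `CCC(=O)C1(C)CC[C:3]2(CC1)[O:9][O:6]2`, has a dioxirane in place of the carbonyl oxide. This dioxirane is a three-membered ring of one carbon and two oxygen atoms. It shares its carbon with the carbocycle, and that shared atom is C3. The new bond is C3-O6, which closes the ring. The formal charges on O9 and O6 are gone on the product side. C3-O9 drops to a single bond, and C3 then carries four single bonds: two to ring methylene carbons, one to O9 and one to O6.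

By reaction energy is meant the difference between the reactant and the product, each at its lowest located minimum; the comparison is of electronic energies in the gas phase; the two levels differ in how the energy is computed, not in the structures: the geometries are those of B3LYP-D3(BJ)/def2-SVP. This step's reaction energy is -26.7 kcal/mol at M06-2X/def2-TZVP and -25.3 kcal/mol at ωB97M-V/def2-TZVP: the reaction energy shifts by +1.4 kcal/mol. For this class (32 counted steps), the median shift is +1.3 kcal/mol and eight of ten fall between +1.0 kcal/mol and +1.4 kcal/mol; this step is among those counted and lies at the upper end of that span. Given a further step of the class, add 1.3 kcal/mol to its reaction energy at M06-2X/def2-TZVP to estimate the one at ωB97M-V/def2-TZVP; 0.3 kcal/mol is the margin, that span's farthest reach from its median; what the margin covers is the shift's spread among the counted steps, not the error of either level. Worked on this step, -26.7 kcal/mol plus 1.3 kcal/mol makes -25.4 kcal/mol; the value computed at ωB97M-V/def2-TZVP is -25.3 kcal/mol, 0.1 kcal/mol away, inside the margin; the rule aside, 1.4 kcal/mol separates the value at M06-2X/def2-TZVP from the value at ωB97M-V/def2-TZVP.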